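`CO[C:9]([O:7][CH2:3][C:5](C(C)(C)C)=[CH2:6])=[S:1]>>CO[C:9](=[O:7])[S:1][CH2:6][C:5](C(C)(C)C)=[CH2:3]`

`CO[C:9]([O:7][CH2:3][C:5](c1ccccc1)=[CH2:6])=[S:1]>>CO[C:9](=[O:7])[S:1][CH2:6][C:5](c1ccccc1)=[CH2:3]`

The two reactions shown share their class: either one, taken from left to right as drawn, is a [3,3] rearrangement of an O-allylic thiono compound to the S-allylic thiolo compound, drawn as one step.

Only change between the two structures: C5 carries a tert-butyl group in the tert-butyl member and a phenyl group in the phenyl member. Left-hand side of each: the thiono compound, with S1 as the terminal atom on C9, O7 linking C9 to C3, and C6 a terminal methylene on C5. Right-hand side of each: the thiolo compound, with O7 now the terminal atom on C9, S1 linking C9 to C6, and C3 the terminal methylene on C5. Bond bookkeeping, the same for both members: S1-C6 is the new bond and O7-C3 is lost. C9-O7 rises to a double bond and S1-C9 drops to a single bond. C3-C5 rises to a double bond and C5-C6 drops to a single bond. Where the changed group sits: on C5 on both sides, directly on an atom whose bonds change. Next to it on both sides stand C3 and C6, the carbons that carry the lost bond and the new one.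

Both reaction energies are defined alike: the difference between the reactant and the product, each at its lowest located minimum, with the left-hand side subtracted; structures are not part of the comparison: reactants and products are the gas-phase ones in both media; only the medium changes; the reaction energies stay electronic and at B3LYP-D3(BJ)/def2-SVP; a difference of 1.0 kcal/mol or less is too close to call; above that, the lower reaction energy is the more negative or less positive one.

Taken in the gas phase, the reaction energy is -13.7 kcal/mol in the tert-butyl member's case and -15.3 kcal/mol in the phenyl member's, so that the phenyl member lies 1.6 kcal/mol lower.

For the reaction energy in a conductor-like polarizable continuum model of acetonitrile the calculation returns -13.7 kcal/mol for the tert-butyl member and -15.3 kcal/mol for the phenyl member, so that the phenyl member lies 1.6 kcal/mol lower.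

The phenyl member's reaction energy less the tert-butyl member's equals the energy of an exchange on paper, in which the phenyl member's reaction runs forwards and the tert-butyl member's backwards.

Between the gas phase and the conductor-like model of acetonitrile the shifts in reaction energy are 0.0 kcal/mol for the tert-butyl member, 0.0 kcal/mol for the phenyl member; the difference is -1.6 kcal/mol both times: unchanged to the tenth.

For 143 pairs from 121 reactions of the class, 0.3 kcal/mol is the median size of a difference's change, 0.4 kcal/mol that of a reaction energy's shift; in eight pairs out of ten the change is 0.6 kcal/mol or less; a lower member is named in the gas phase in 64 pairs; in the conductor-like model of acetonitrile that member stays lower in 52, gives way in none, and the call is too close in 12; that count includes this pair.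

For one more pair from the class, take the difference as it stands in the gas phase and use that value in the conductor-like model of acetonitrile: eight pairs out of ten stay within 0.6 kcal/mol; of the 64 ranked pairs the ranking survives in 52; single reaction energies are shifted more, but less than twice as much: 0.4 kcal/mol against 0.3 kcal/mol in the median; whether the continuum model is right in itself, these counts do not say.

The rule holds exactly here: the difference is the same to the tenth at both settings; and the phenyl member keeps the lower reaction energy from the gas phase to the conductor-like model of acetonitrile.

How often such an estimate holds was counted on some computed cases of the class; for further cases it may hold less often.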